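How does an oxygen atom get from the peracid onto the sulfur here, and how high is the climb on the way?

Good question; let us begin at the reactant end of the path, with the structures as drawn: `C[S@@:5](=O)CC#N.Clc1ccc([C:1](=[O:7])[O:8][OH:3])cc1>>C[S@@:5](=O)(CC#N)=[O:3].Clc1ccc([C:1]([OH:7])=[O:8])cc1`. The step drawn here, read from left to right, is an oxidation of a sulfoxide to a sulfone by a peracid. On the left, in the sulfoxide `C[S@@:5](=O)CC#N`, S5 carries a methyl group, one oxygen and a methylene group that bears the cyano group. In the peracid `[O:7]=[C:1]([O:8][OH:3])c1ccc(Cl)cc1`, a benzene ring with a chlorine atom holds C1; C1 is double-bonded to O7 and single-bonded to O8, O8 is bonded to O3, and O3 carries H3. On the right, O3 is bonded to S5, the former H3 is bonded to O7, and O8 is the double-bonded oxygen on C1. Reading the two sides against each other, two bonds form, S5-O3 and H3-O7, and two break, O3-H3 and O3-O8. C1-O7 drops to a single bond, and O8-C1 rises to a double bond. So O3 leaves for the sulfur and H3 passes to O7.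

Two conventions hold for everything below. By bond order is meant the Wiberg bond order in the IAO basis, by charge the IAO charge. Barriers are counted from the complex of the two partners; unless something else is named they are given in electronic energy, in the gas phase, at B3LYP-D3(BJ)/def2-SVP.

Now we walk along the path, and the atom to watch is O3, with its contacts to S5, O8 and H3. In the calculation, 25% into the stretch of the path in which the bonds change, the electronic energy at B3LYP-D3(BJ)/def2-SVP in the gas phase stands at 12.6 kcal/mol above the complex of the two partners; S5-O3 is 2.25 Å long (bond order 0.19), H3-O7 is 1.65 Å long (0.13), O3-H3 is 1.00 Å long (0.72), O3-O8 is 1.62 Å long (0.74).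

The two bonds that carry the oxygen across are S5-O3 and O3-O8. Does O3-O8 change ahead of S5-O3, or do the two go at once? Along the path O3-O8 changes before S5-O3. And what of the hydrogen: do H3-O7 and O3-H3 change one after the other, or at once? Along the path H3-O7 and O3-H3 change together. Along the path the bonds change in one stage.

Where does the transition state lie? The transition state lies at 47% of the stretch of the path in which the bonds change. How high is that saddle point? The calculation gives a barrier of 15.6 kcal/mol in electronic energy above the complex of the two partners at B3LYP-D3(BJ)/def2-SVP in the gas phase. Right beside it stands a barrier of 23.6 kcal/mol in electronic energy above the complex of the two partners at ωB97M-V/def2-TZVP//B3LYP-D3(BJ)/def2-SVP in the gas phase. How far have the bond changes come at that saddle point? Judged by how far the bond changes have come at the transition state, 27% on average (under 40% early, over 60% late), the transition state is early; the per cent of the stretch says where it lies on the way, which is another measure. Of the bonds at O3, which has come further there, O3-O8 or S5-O3? At the transition state, O3-O8 is further along than S5-O3.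

Past the saddle point, the atom to watch is H3, the one that moves from O3 to O7. On the computed path, 74% into the stretch of the path in which the bonds change, the electronic energy at B3LYP-D3(BJ)/def2-SVP in the gas phase stands at 9.6 kcal/mol above the complex of the two partners; S5-O3 is 1.82 Å long (bond order 0.66), H3-O7 is 1.47 Å long (0.27), O3-H3 is 1.10 Å long (0.58), O3-O8 is 2.07 Å long (0.21). The point at 74% of that stretch is not the path's end: its energy stands 74.5 kcal/mol above the minimum at the product end of the path. The whole step carries a reaction energy of -64.9 kcal/mol in electronic energy between the minima at the two ends of the path at B3LYP-D3(BJ)/def2-SVP in the gas phase. The def2-SVP basis is too small for the bonds of oxidised sulfur. This step's reaction energy is better taken from ωB97M-V/def2-TZVP, which on the same geometries gives -78.9 kcal/mol.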